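The methylthio member: `c1ccc([C:1]#[N+:4][S-:9])cc1.CS[C:7]#[C:6]C>>CS[c:7]1[c:1](-c2ccccc2)[n:4][s:9][c:6]1C`

The hydroxymethyl member: `c1ccc([C:1]#[N+:4][S-:9])cc1.C[C:6]#[C:7]CO>>C[c:6]1[s:9][n:4][c:1](-c2ccccc2)[c:7]1CO`

The two reactions drawn here belong to one class: read from left to right, each is a 1,3-dipolar cycloaddition of a nitrile sulfide to an alkyne.

The single change between the two structures is the group on C7 of the alkyne. The methylthio member has a methylthio group there, its sulfur bonded directly to C7; the hydroxymethyl member has a hydroxymethyl group, its methylene carbon bonded directly to C7. The varied group thus sits on a reacting atom, one that gains a bond. Everything else is common to both members. The nitrile sulfide is benzonitrile sulfide, with a phenyl group on C1, a triple bond between C1 and N4, and a terminal sulfur, S9; the formal charges are positive on N4 and negative on S9. The alkyne has its triple bond between C7 and C6, and C6 bears a methyl group. Two bonds form, C1-C7 and S9-C6, and no bond breaks. Each product is an isothiazole, a ring of five atoms. The ring runs through S9, N4, C1, C7 and C6 and closes at the S9-C6 bond, and the phenyl, varied and methyl groups stay on C1, C7 and C6.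

The numbers compared are electronic energies in the gas phase; a barrier means, for both members, the height above the separated molecules; both levels use one set of geometries, optimised at B3LYP-D3(BJ)/def2-SVP; two barriers that lie 1.0 kcal/mol or less apart count as too close to call.

At B3LYP-D3(BJ)/def2-SVP one finds a barrier of 8.0 kcal/mol for the methylthio member and of 9.0 kcal/mol for the hydroxymethyl member; at 1.0 kcal/mol apart the two are too close to call.

For the methylthio member the barrier at ωB97M-V/def2-TZVP is 11.5 kcal/mol, for the hydroxymethyl member it is 12.7 kcal/mol: the methylthio member has the lower barrier, by 1.2 kcal/mol.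

With the change of level the methylthio member's barrier moves by +3.5 kcal/mol and the hydroxymethyl member's by +3.7 kcal/mol; taken as the hydroxymethyl member's barrier less the methylthio member's, the gap is +1.0 kcal/mol at B3LYP-D3(BJ)/def2-SVP and +1.2 kcal/mol at ωB97M-V/def2-TZVP, a move of 0.2 kcal/mol.

For the 383 pairs counted in this class, which 291 reactions make up, the sizes of the moves have these medians: 3.8 kcal/mol for a barrier, 0.3 kcal/mol for a gap; for eight of ten gaps the move is 0.7 kcal/mol or less; where the gap is called at B3LYP-D3(BJ)/def2-SVP, in 134 pairs, the order holds at ωB97M-V/def2-TZVP in 111, turns in none and is too close to call in 23; the class's count takes in this pair too.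

Turning to a further pair of the class, what the gap is at B3LYP-D3(BJ)/def2-SVP serves as the estimate at ωB97M-V/def2-TZVP, and eight of ten stay within 0.7 kcal/mol of that; against a gap's 0.3 kcal/mol, a barrier's own median move is 3.8 kcal/mol: twice as much or more; these numbers leave aside how near either level comes to the truth.

This pair's own move of the gap, 0.2 kcal/mol, lies within the 0.7 kcal/mol that covers eight cases of ten; at B3LYP-D3(BJ)/def2-SVP the two are too close to call; at ωB97M-V/def2-TZVP the methylthio member has the lower barrier.

How often such an estimate holds was counted on some computed cases of the class; for further cases it may hold less often.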